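`C=[C:6](C)[NH:4][C:10](N)=[CH2:7]`

N4-C6 is the bond to watch in `C=C(C)NC(=C)N`: it breaks. That is the business of the first step. With labels the molecule reads `C[C:6](=[CH2:3])[NH:4][C:10](=[CH2:7])[NH2:8]`. N4 is the nitrogen in the middle, with one hydrogen, and it bridges two carbons, C6 and C10. Each of these two carbons has a double bond to a terminal methylene carbon. C6 also has a methyl group. C10 also has the amino nitrogen N8, and its methylene carbon is C7. Between C7 and C6 stand C10 and N4, which makes a row of four atoms: C7, C10, N4, C6.

Note to self: each step is three pictures (reactant, saddle point, product), and I know nothing of what lies between them.

In step 1 C6-C7 forms and N4-C6 breaks. At the saddle point the reacting atoms form a ring of four atoms, the four of the row above. The product is `[H]/N=C(\N)CC(=C)C`, with labels `[H]/[N:4]=[C:10](/[CH2:7][C:6](C)=[CH2:3])[NH2:8]`. Reading it off the drawing: C6 now hangs on C7 and not on N4. N4-C10 rises to a double bond, and C10-C7 drops to a single bond. N4 has one hydrogen on both sides. The methyl group, the methylene double bond on C6 and the amino group on C10 are drawn alike on both sides. C10 is now bonded to an imine nitrogen, an amino nitrogen and a saturated methylene carbon. No ring is drawn in either molecule.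

How high is the saddle point between these two pictures?

All energies here are electronic energies, without zero-point or thermal corrections, at B3LYP-D3/TZVP in the gas phase; a barrier counts from the side before its step, each molecule optimised on its own. The RGD1 data set reports no path followed from any of these saddle points at a DFT level: it tied each to its reaction by a trained classifier; the energies, at B3LYP-D3/TZVP, are the set's; the bond orders and charges, at B3LYP-D3(BJ)/def2-SVP on its geometries, are ours. Open question: does each saddle point truly belong to the two sides it is filed with?

For this shift of C6 the computed result is a barrier of 62.5 kcal/mol for step 1. Beside it stands a reaction energy of -11.7 kcal/mol for step 1. The way back has a reverse barrier of 74.2 kcal/mol for step 1.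

How far has each bond of the four-atom ring come at that saddle point? On the measures used: the bond orders are of Wiberg's kind, in the IAO basis and the charges are IAO charges, at B3LYP-D3(BJ)/def2-SVP on the data set's geometries. The geometry has 1.80 Å for C6-C7 and 1.60 Å for N4-C6 at the saddle point of step 1. In bond orders I note C6-C7 with a bond order of 0.69 and N4-C6 with a bond order of 0.74. The two ring bonds that only change their order show up as N4-C10 with a bond order of 1.48 and C10-C7 with a bond order of 1.08.

Labels run through the whole chain; which of several like atoms carries a label into the next step is our convention and no finding.

Now the second step, with `[H]/[N:4]=[C:10](\[NH2:8])[CH2:7][C:6](=[CH2:3])C` as its reactant. N8 carries H8. C3 is the methylene carbon of the double bond on C6. Counting round the drawing, H8, N8, C10, C7, C6 and C3 make a row of six atoms, and H8 and C3 are its two terminal atoms.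

In step 2 C3-H8 forms and H8-N8 and C7-C10 break. At the saddle point the reacting atoms form a ring of six atoms, the six just counted. The products are `C=C(C)C` and `N=C=N`, with labels `C[C:6](=[CH2:7])[CH3:3]` and `[C:10](=[NH:8])=[NH:4]`; by name, isobutene and carbodiimide. Reading them: C7-C10 breaks, and that splits the molecule into two fragments. H8-N8 is lost and C3-H8 is a new bond. On the hydrocarbon side C3 is a methyl carbon; C3-C6 drops to a single bond and C6-C7 rises to a double bond. On the nitrogen side N8-C10 rises to a double bond. C10 stands there between two doubly bonded nitrogens, N4 and N8, each with one hydrogen.

What does this fragmentation cost? The calculation finds a barrier of 56.9 kcal/mol for step 2. With it comes a reaction energy of 17.9 kcal/mol for step 2. Joining the two fragments back has a reverse barrier of 38.9 kcal/mol for step 2.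

How far along is each bond of the six-atom ring? The distances are 1.18 Å for C3-H8 and 1.69 Å for H8-N8 and 1.82 Å for C7-C10 at the saddle point of step 2. For this hydrogen the two bond orders are C3-H8 with a bond order of 0.68 and H8-N8 with a bond order of 0.21. The carbon-carbon bond that breaks appears as C7-C10 with a bond order of 0.58. The three bonds that change order are N8-C10 with a bond order of 1.56, C6-C7 with a bond order of 1.34 and C3-C6 with a bond order of 1.21.

The last side is reached; what remains is the profile as a whole.

We have joined these steps, which the data set holds as separate entries: one entry's product is the next entry's reactant, and its energies in the two entries agree within 0.05 kcal/mol. The numbers do not say that a molecule would take this road.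

To begin, the bookkeeping of heights on one common scale. This chain ends 6.2 kcal/mol above the starting molecule. The product of step 1 lies 11.7 kcal/mol below the starting molecule; step 2's barrier is 56.9 kcal/mol; so its saddle point lies 45.2 kcal/mol above the starting molecule.

Then the top of the profile and how the two steps stand to each other. The saddle point of step 1, 62.5 kcal/mol above the starting molecule, is the highest point of this chain. The largest barrier, 62.5 kcal/mol, is step 1's, and no rise to a later saddle point is larger: judged by electronic energy, step 1 is the slowest step of this chain.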